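How high is the barrier for turning the amide group of this molecule? The molecule is this one: `c1c(OC)c[c:2](c(OC)c1)[CH2:6][N:7]([C:1](=[O:5])[CH2:4]F)[c:3]1cccc2c1oc(c2)C`. What happens here is a turn around the bond from carbon to nitrogen in an N-aryl amide. The axis of the turn is C1-N7. On the carbonyl side, C1 bears O5 and the fluoromethyl carbon C4. On the other side, N7 bears two groups. The methylene C6 leads to C2 of a benzene ring, which carries two methoxy groups on opposite corners. C3 is a ring carbon of a methylbenzofuran, on its benzene half, beside the fused carbon that holds the furan oxygen. The neural network potential OrbMol v2 gave the geometries and energies. The drawing leaves several things open. Which group stands beside O5 at each end of the turn? How far does the axis stretch at the saddle? Does N7 keep its three bonds in one plane? Do C6-N7 and C1-C4 stay still while the amide turns? What do the energies of the saddle and the end come to?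

Begin with the two ends of the motion. The side of O5 is held by C6 in the form it leaves and by C3 in the form it reaches. The torsion angle O5-C1-N7-C6 passes from about 0° in the form it leaves to 68° at the saddle point and to about 175° in the form it reaches. The dihedral angle O5-C1-N7-C3 is about 180° in the form it leaves, -70° at the saddle and about 5° in the form it reaches. The midpoint of the motion comes next. At the transition state C6 and C3 straddle the carbonyl plane and lean toward O5. At the transition state C1-N7 reads 1.44 Å; it is 1.36 Å in the form it leaves and 1.37 Å in the form it reaches. The angle sum at N7 reads about 345° in the transition structure, against 360° in the form it leaves and 359° in the form it reaches. Only one of the two ways over the top was calculated. The bonds C6-N7 and C1-C4 come next. C6-N7 turns as well on the way. The dihedral angle C2-C6-N7-C1 moves from about -150° through -77° at the saddle point to about -125°. The group joined through C1-C4 turns as well. C1-C4 runs from 1.52 Å in the form it leaves to 1.51 Å at the saddle point and to 1.53 Å in the form it reaches.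

OrbMol v2 imitates ωB97M-V in def2-TZVPD. The last question concerns the energies. Values are gas-phase electronic energy, measured from the starting minimum, unless noted. The rotation crosses a saddle point 14.6 kcal/mol above the start in electronic energy and meets a barrier of 14.4 kcal/mol in free energy (298 K, one atmosphere, Grimme's treatment of low modes). One initial conformer stands behind the barrier. The far side of the saddle presents 13.1 kcal/mol in electronic energy for the reverse step. Counted from the start, the final form is 1.5 kcal/mol higher in electronic energy. In free energy at 298 K the end lies at 1.8 kcal/mol against the start.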